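`C[C:3](C)=[N+:8]=[N-:6].FC(F)[C:2]#[CH:7]`

Two methyl groups sit on C3 of the diazo compound `C[C:3](C)=[N+:8]=[N-:6]`, and that carbon carries no hydrogen. C3 is bonded to the central nitrogen N8, and N8 to the end nitrogen N6; N8 bears the formal positive charge and N6 the formal negative one. The partner is the alkyne `FC(F)[C:2]#[CH:7]`, a small molecule with its triple bond between C2 and C7. C7 is the terminal carbon and holds a hydrogen, while C2 holds a difluoromethyl group, a single carbon with two fluorines and a hydrogen on it. The two molecules join end to end: the C3-C7 bond forms at one end, and the N6-C2 bond forms at the other. C3-N8 drops to a single bond, and C7-C2 drops to a double bond. The product `C[C:3]1(C)[N:8]=[N:6][C:2](C(F)F)=[CH:7]1` is a neutral ring of five atoms. In it C3 bears four single bonds, two of them to the methyl groups, C7 bears its hydrogen and a double bond, and N8 and N6 carry no formal charge.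

A card (a summary in numbers, counted over reactions of one class) of this reaction's class rests on 31 reactions that we have computed ourselves; each is, as drawn, a 1,3-dipolar cycloaddition of a diazo compound to an alkyne; all of them pair a diazo compound with a terminal alkyne; the card takes, of each reaction, the path that bonds the substituted carbon of the alkyne to the nitrogen end of the dipole. The level is ωB97M-V/def2-TZVP//B3LYP-D3(BJ)/def2-SVP in the gas phase, the energies are electronic, and a barrier counts from the separated molecules. The barriers on the card centre on a median of 15.5 kcal/mol and, for eight of ten, stay between 10.4 kcal/mol and 18.7 kcal/mol. For a member left out, the estimate by the others' median lies 2.5 kcal/mol from its calculated barrier on the mean; it comes within two kcal/mol for 55% of the members. Without this reaction in the count the card's median, its estimate, is 15.6 kcal/mol. Calculated, this reaction's barrier is 8.0 kcal/mol. Of the card's barriers eight in ten fill a range, and this one lies under its lower end. By 7.6 kcal/mol the estimate is too high: a miss larger than the card's mean error, 2.5 kcal/mol. At the saddle point, for C3-C7 eight of ten of the card's reactions have 2.17 Å to 2.25 Å, the card estimates 2.22 Å, and the calculation gives 2.24 Å; for N6-C2 eight of ten of the card's reactions have 2.26 Å to 2.41 Å, the card estimates 2.34 Å, and the calculation gives 2.41 Å.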